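The ethyl member: `CC[C:3]#[N+:5][CH2-:4].CC[C:2]#[CH:8]>>CC[C:3]1=[N:5][CH2:4][CH:8]=[C:2]1CC`
The 3-pyridyl member: `CC[C:3]#[N+:5][CH2-:4].c1cncc([C:2]#[CH:8])c1>>CC[C:3]1=[N:5][CH2:4][CH:8]=[C:2]1c1cccnc1`
Read from left to right, both reactions drawn here are of one class: each is a 1,3-dipolar cycloaddition of a nitrile ylide to an alkyne.

One change between the ethyl member and the 3-pyridyl member: the group on C2 of the alkyne. The ethyl member has an ethyl group there. The 3-pyridyl member has a pyridine ring there, bonded through a ring carbon with one ring atom between it and the ring nitrogen. Both alkynes are terminal: a triple bond joins C2 to C8, and C8 carries hydrogen. The nitrile ylide is the same molecule in both reactions. Its C3 carries an ethyl group and a triple bond to N5, which is formally positive; N5 is bonded to C4, a methylene end with the formal negative charge. Two bonds form in each reaction, C3-C2 and C4-C8, and no bond breaks. C2-C8 is drawn double in the product, and the ylide's carbon-nitrogen triple bond is drawn double as well. The changed group sits directly on C2, an atom that gains a bond. Each product is a five-membered ring of C3, C2, C8, C4 and N5, with C4 a methylene between N5 and C8. C3 carries its ethyl group in the ring, and the neighbouring C2 carries the changed group.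

The two barriers have the same kind of zero: the separated molecules; each structure is the one optimised in the gas phase, with the solvent model added by a single-point calculation; the numbers compared are electronic energies at B3LYP-D3(BJ)/def2-SVP; no lower barrier is named where the two lie within 1.0 kcal/mol. The barriers in the gas phase are 6.1 kcal/mol for the ethyl member and 3.2 kcal/mol for the 3-pyridyl member, a gap of 2.9 kcal/mol with the 3-pyridyl member as the lower. In a conductor-like polarizable continuum model of acetonitrile, the ethyl member has a barrier of 7.9 kcal/mol and the 3-pyridyl member one of 4.7 kcal/mol: the 3-pyridyl member has the lower barrier, by 3.2 kcal/mol. Set against the gas phase, the conductor-like model of acetonitrile moves the ethyl member's barrier by +1.8 kcal/mol and the 3-pyridyl member's by +1.5 kcal/mol; taken as the 3-pyridyl member's barrier less the ethyl member's, the gap is -2.9 kcal/mol in the gas phase and -3.2 kcal/mol in the conductor-like model of acetonitrile, a move of 0.3 kcal/mol. Taking the counted pairs of the class together, 242 pairs of 245 reactions, the median size of a barrier's move is 1.8 kcal/mol, that of a gap's move 0.4 kcal/mol; 0.8 kcal/mol or less is the move of eight gaps in ten; taken over the 167 pairs whose gap is called in the gas phase: the same order in the conductor-like model of acetonitrile in 154, the other order in none, too close to call in 13; this pair is among those counted. Where a further pair of the class comes in, the estimate of the gap in the conductor-like model of acetonitrile is the gap in the gas phase, to within 0.8 kcal/mol in eight cases of ten; against a gap's 0.4 kcal/mol, a barrier's own median move is 1.8 kcal/mol: twice as much or more; these numbers are on the change of medium alone, not on how true the continuum model is. This pair's gap moves by 0.3 kcal/mol, within the allowance of 0.8 kcal/mol; the 3-pyridyl member has the lower barrier in the gas phase and in the conductor-like model of acetonitrile alike: the order holds.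

How often such an estimate holds was counted on some computed cases of the class; for further cases it may hold less often.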